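`N[O:8][CH3:4].C[C:2](C)=[CH:5]N`

C4-C5 forms, O8-C2 forms and C4-O8 breaks in this reaction: `N[O:8][CH3:4].C[C:2](C)=[CH:5]N>>C[C:2](C)([O:8]N)[C@H:5](N)[CH3:4]`. In this step a carbon-carbon bond forms, a carbon-oxygen bond forms, a carbon-oxygen bond breaks and a carbon-carbon double bond becomes a single bond; the steps of its class, steps that start from two molecules, taken from a public data set and computed anew, all share this pattern of bonds between the same elements. For the class it counts which bonds change and which of them share an atom, nothing else in the molecules; no member has more than 10 non-hydrogen atoms.

One molecule is methoxyamine, `N[O:8][CH3:4]`, with O8 between the methyl carbon C4 and an amino nitrogen. C4 carries three hydrogens, and O8 is its one bond partner beyond them. The other molecule is an enamine, `C[C:2](C)=[CH:5]N`, whose double bond runs between C2 and C5. C2 carries two methyl groups and no hydrogen. C5 carries one hydrogen and an amino group. Four atoms take part in the bond changes, two from each molecule: C4 and O8 from methoxyamine, C2 and C5 from the enamine. The methyl carbon C4 parts from O8 and attaches to C5, the oxygen O8 attaches to C2, and C2-C5 drops to a single bond. At the saddle point the reacting atoms C4, C5, C2 and O8 form a ring of four atoms. The product is a single open-chain molecule. New in it are a quaternary carbon C2, bearing O8 with its amino group as well as the two methyl groups, and a stereocentre C5, bearing the methyl carbon C4 as well as its amino group and hydrogen.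

Both barriers count from the separated molecules, at B3LYP-D3(BJ)/def2-SVP, with geometries and harmonic frequencies of that level, as ideal gases at 298.15 K and 1 atm each; in this class two molecules meet at the saddle point. A Gibbs free energy of activation adds to the electronic barrier the changes in zero-point energy, thermal enthalpy and, times minus the temperature, entropy. This step's barrier goes from 70.3 kcal/mol in electronic energy to 81.0 kcal/mol in free energy: by +10.7 kcal/mol. Two molecules become one unit at the saddle point, so free motion turns into vibration: the entropy term alone comes to +12.4 kcal/mol. 170 steps of the class are counted: their median correction is +12.6 kcal/mol, and four of five run from +9.8 kcal/mol to +14.2 kcal/mol; this step's correction lies inside that range. Adding 12.6 kcal/mol to the electronic barrier of each of these steps gave the one in free energy to within 2.8 kcal/mol in at least four cases in five: the margin to keep. Applied here the rule yields 82.9 kcal/mol, the calculation 81.0 kcal/mol; that leaves 1.9 kcal/mol, which is inside the margin. On the same geometries the more reliable ωB97M-V/def2-TZVP gives this step an electronic barrier of 79.3 kcal/mol.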